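What happens in `C[C@@H:3](OC(F)(F)F)/[CH:9]=[CH:5]\[CH:4]=[CH2:7]>>C/[C:3](OC(F)(F)F)=[CH:9]\[CH:5]=[CH:4]/[CH3:7]`, and how high is its barrier?

Let us start at C3, the carbon that carries the hydrogen H3. C3 holds four different groups: H3, a methyl group, the trifluoromethoxy group through its oxygen, and the unsaturated chain through C9. That makes C3 a stereocentre in the reactant. Now read along the chain from C3. C9 is double-bonded to C5, C5 is singly bonded to C4, and C4 is double-bonded to C7, the methylene end. So the reactant is a conjugated diene with C3 attached at one end. The double bond between C9 and C5 is drawn cis, with C3 and C4 on the same side of it.

Now look at the other side of the arrow. C7 carries three hydrogens, and one of them is the former H3, so the methylene end has become a methyl group. C3 carries no hydrogen any more. It holds its methyl group, the trifluoromethoxy group and a double bond to C9, and it is no longer a stereocentre. The product is again a conjugated diene, with the double bonds now between C3 and C9 and between C5 and C4, and with a single bond between C9 and C5.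

So one hydrogen passes from C3 to C7, from one end of a chain of five carbons to the other, and both double bonds move along by one position. The methyl group and the trifluoromethoxy group stay on C3, and no bond to oxygen or fluorine changes. How high is the saddle point between these two structures?

Energies are electronic, at B3LYP-D3(BJ)/def2-SVP; the barrier is counted from the minimum at the reactant end of the path; each number in a solvent rests on single points at the gas-phase geometries and is set against the gas phase; 0.5 kcal/mol or less counts as about the same. For this hydrogen shift the calculation finds a barrier of 31.7 kcal/mol in the gas phase. For acetonitrile, the conductor-like model raises the barrier by 0.6 kcal/mol; SMD raises it by 0.6 kcal/mol. For toluene, the conductor-like model raises the barrier by 0.4 kcal/mol; SMD raises it by 0.1 kcal/mol: both count as about the same as in the gas phase. Acetonitrile and toluene leave the barrier about where the other does, 0.2 kcal/mol apart, both in the conductor-like model. By charge is meant the IAO charge. The named atoms are the chain carbons C3, C9, C5, C4 and C7 and the hydrogen H3: H3-C7 forms, H3-C3 breaks, C3-C9 rises to a double bond, C5-C4 rises to a double bond, C9-C5 drops to a single bond and C4-C7 drops to a single bond. At the transition state the named atoms bear about as much charge, signs aside, as at the reactant end of the path. Take 100 steps computed alike whose named atoms bear about as much charge, signs aside, at the transition state: acetonitrile in the conductor-like model lowers the barrier in 51 of them, leaves it about the same in 33 and raises it in 16; this step is among the 16 with the higher barrier; in SMD acetonitrile raises this step's barrier.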